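Two bonds have to be broken in `COC[C@@H]1[C@@H](C(=O)OC)[C@H:6]2[CH:1]=[CH:3][C@@H:8]1[N:2]=[N:5]2>>COC[C@@H]1[C@@H](C(=O)OC)[CH:6]=[CH:1][CH:3]=[CH:8]1.[N:2]#[N:5]`, C8-N2 and N5-C6, and every bond on the right joins atoms already bonded on the left. The step drawn here, read from left to right, is a retro-Diels-Alder loss of dinitrogen from the bicyclic adduct of an azine and an alkene. The reactant `COC[C@@H]1[C@@H](C(=O)OC)[C@H:6]2[CH:1]=[CH:3][C@@H:8]1[N:2]=[N:5]2` is a bicycle whose bridgehead carbons, C6 and C8, are linked by three bridges of two atoms each: the nitrogen pair N2 and N5, joined by a double bond; the carbon pair C1 and C3, also joined by a double bond; and a saturated pair of unlabelled carbons. Any two of these bridges, with C6 and C8, make up a six-membered ring. C6 bears one hydrogen and is bonded to N5, to C1 and to the saturated carbon that carries the methyl ester group. C8 bears one hydrogen and is bonded to N2, to C3 and to the saturated carbon that carries the methoxymethyl group. C1 and C3 bear one hydrogen each, and the two nitrogens bear none. With C8-N2 and N5-C6 broken, the nitrogen bridge leaves as `[N:2]#[N:5]`, and N2-N5 rises to a triple bond. In the carbon skeleton, C6-C1 and C8-C3 each rise to a double bond, and C1-C3 drops to a single bond. The new molecule `COC[C@H]1[CH:8]=[CH:3][CH:1]=[CH:6][C@@H]1C(=O)OC` is a cyclohexadiene, a six-membered carbocycle in which C6, C1, C3 and C8 form the conjugated diene. Barriers from the reactant at its lowest located minimum, in electronic energy, in the gas phase, on geometries optimised at B3LYP-D3(BJ)/def2-SVP. 6.7 kcal/mol at B3LYP-D3(BJ)/def2-SVP, 10.1 kcal/mol at ωB97M-V/def2-TZVP: this step's barrier moves by +3.4 kcal/mol between the two. Over 376 steps of the class, computed alike, that change has a median of +3.3 kcal/mol; its middle eight tenths run from +2.8 kcal/mol to +3.8 kcal/mol: this step lies inside that span. The barrier at ωB97M-V/def2-TZVP of a next step computed alike is estimated by its barrier at B3LYP-D3(BJ)/def2-SVP with the class's median added, give or take 0.5 kcal/mol: it held in eight of ten or more of these steps. If nothing is added, this step's barrier at B3LYP-D3(BJ)/def2-SVP is 3.4 kcal/mol off the one at ωB97M-V/def2-TZVP; the class's median added gives a sum of 10.0 kcal/mol, 0.1 kcal/mol away: within the allowance. This step is one of the 376 steps counted.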